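At the reactant end of the path two charged partners are present: the anion `[N-:2]=[N+:7]=[N-:9]`, a chain of the three nitrogen atoms N2, N7 and N9, and the cation `COc1ccc([CH2:4][S+:8](C)C)cc1`. The cation has a benzene ring that carries a methoxy group and, para to it, the methylene carbon C4. C4 is bonded to the ring, to two hydrogen atoms and to S8, and S8 carries the positive charge and two methyl groups. In the anion, the central atom N7 is bonded to the terminal atoms N2 and N9; N7 bears a positive formal charge, and each terminal atom bears a negative one.

The reaction as drawn is `[N-:2]=[N+:7]=[N-:9].COc1ccc([CH2:4][S+:8](C)C)cc1>>COc1ccc([CH2:4][N:2]=[N+:7]=[N-:9])cc1.C[S:8]C`. As drawn, from left to right, this step is a bimolecular nucleophilic substitution at an onium salt by an anion. Two changes of connection separate the two sides: N2-C4 forms, and C4-S8 breaks. The ring, the methoxy group and the two methyl groups on S8 keep their bonds. On the product side, N2 is bonded to C4 in `COc1ccc([CH2:4][N:2]=[N+:7]=[N-:9])cc1` and carries no formal charge, while N7 and N9 keep theirs. S8 has become the neutral sulfur atom of `CSC`, with both methyl groups attached.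

Following these two bonds calls for a convention. By bond order is meant the Wiberg bond order in the IAO basis. Energies are given in electronic energy at B3LYP-D3(BJ)/ma-def2-SVP (with p functions on hydrogen) in a conductor-like polarizable continuum model of acetonitrile and a barrier is counted from the complex of the two partners, unless something else is named; the geometries were optimised in that medium too.

The atoms to look at on the climb are C4, S8 and N2. 24% into the stretch of the path in which the bonds change, the electronic energy at B3LYP-D3(BJ)/ma-def2-SVP (with p functions on hydrogen) in a conductor-like polarizable continuum model of acetonitrile stands at 11.2 kcal/mol above the complex of the two partners; N2-C4 is 2.70 Å long (bond order 0.06), C4-S8 is 2.30 Å long (0.57).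

Where does the transition state lie? The transition state lies at 45% of the stretch of the path in which the bonds change. How high is that crest? The calculation gives a 13.0 kcal/mol barrier above the complex of the two partners, in electronic energy at B3LYP-D3(BJ)/ma-def2-SVP (with p functions on hydrogen) in a conductor-like polarizable continuum model of acetonitrile. Beside it stands a 20.5 kcal/mol barrier above the complex of the two partners, in electronic energy at ωB97M-V/def2-TZVP//B3LYP-D3(BJ)/ma-def2-SVP (with p functions on hydrogen) in a conductor-like polarizable continuum model of acetonitrile.

How far have the bond changes come at that saddle point? Judged by how far the bond changes have come at the transition state, 42% on average (under 40% early, over 60% late), the transition state is central; the per cent of the stretch says where it lies on the way, which is another measure. Which of the two bonds is further along there? At the transition state, C4-S8 is further along than N2-C4. Along the path the bonds change in one stage. Do N2-C4 and C4-S8 change together or one after the other? Along the path N2-C4 lags behind C4-S8. At what point of the stretch has each of them made half of its change? C4-S8 has made half of its change by 33% of the stretch of the path in which the bonds change, and N2-C4 has made half of its change by 72% of that stretch.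

Past the crest, the atoms to look at are again N2, C4 and S8. 75% into the stretch of the path in which the bonds change, the electronic energy at B3LYP-D3(BJ)/ma-def2-SVP (with p functions on hydrogen) in a conductor-like polarizable continuum model of acetonitrile stands at 8.3 kcal/mol above the complex of the two partners; N2-C4 is 1.98 Å long (bond order 0.51), C4-S8 is 2.91 Å long (0.09). From the point at 75% of that stretch the energy has 18.7 kcal/mol yet to fall to the minimum at the product end of the path. The step has a -10.4 kcal/mol reaction energy between the minima at the two ends of the path, in electronic energy at B3LYP-D3(BJ)/ma-def2-SVP (with p functions on hydrogen) in a conductor-like polarizable continuum model of acetonitrile.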